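`CO[C:2](=[CH2:5])[O:7][CH2:6][C:4](C(C)(C)C)=[CH2:9]`

A: Start with the ring of atoms in which the bonds change: C5, C2, O7, C6, C4 and C9. In the reactant `CO[C:2](=[CH2:5])[O:7][CH2:6][C:4](C(C)(C)C)=[CH2:9]` they stand as an open chain, and the two ends, C5 and C9, are both methylene carbons of double bonds.

B: And the groups around that chain?

A: C2 carries a methoxy group. C4 carries the tert-butyl group. Both stay where they are, as the product `CO[C:2]([CH2:5][CH2:9][C:4](C(C)(C)C)=[CH2:6])=[O:7]` shows.

B: Then take me through the bonds.

A: C5-C9 forms and O7-C6 breaks. C2-O7 rises to a double bond, which leaves a methyl ester at C2. C6-C4 rises to a double bond as well. C5-C2 drops to a single bond, and C4-C9 drops to a single bond.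

B: So one bond forms, one breaks, and four change their order. What shape does the saddle point take?

A: In the optimised transition state the reacting atoms form a ring of six atoms, and it is a boat.

B: How high does that boat lie above the reactant? And how much does the answer depend on the level that is asked?

A: The convention before any energy: the level is B3LYP-D3(BJ)/def2-SVP in the gas phase and the energies are given in electronic energy, unless something else is named; a barrier is counted from the reactant at its lowest located minimum. The saddle point and the minima on both sides were optimised there, and every other level is a single point on those structures.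

B: Go on, then, with the geometry's own level at the head.

A: All six barriers in one sentence: on the geometries optimised at B3LYP-D3(BJ)/def2-SVP, the saddle point's and those of the minima on both sides, the barrier in electronic energy above the reactant at its lowest located minimum in the gas phase comes to 24.2 kcal/mol at B3LYP-D3(BJ)/def2-SVP, 26.3 kcal/mol at B3LYP/def2-SVP, 22.6 kcal/mol at B3LYP-D3(BJ)/def2-TZVP, 31.8 kcal/mol at M06-2X/6-31G(d), 26.4 kcal/mol at PBE0-D3(BJ)/def2-TZVP and 29.7 kcal/mol at ωB97X-D/def2-TZVP.

B: What about the other side of the step, the energy between reactant and product?

A: The geometry's own level yields a reaction energy of -34.5 kcal/mol in electronic energy between the separate, relaxed molecules of the two sides at B3LYP-D3(BJ)/def2-SVP in the gas phase. With the triple-zeta basis one obtains a reaction energy of -34.6 kcal/mol in electronic energy between the separate, relaxed molecules of the two sides at B3LYP-D3(BJ)/def2-TZVP//B3LYP-D3(BJ)/def2-SVP in the gas phase. The next level in the row returns a reaction energy of -34.1 kcal/mol in electronic energy between the separate, relaxed molecules of the two sides at M06-2X/6-31G(d)//B3LYP-D3(BJ)/def2-SVP in the gas phase.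

B: Now the barrier shifts against the geometry's own level, in the same order. What does the dispersion term do by itself?

A: For this saddle point, at B3LYP-D3(BJ)/def2-SVP, in electronic energy, the D3(BJ) dispersion term lowers the barrier, counted from the reactant at its lowest located minimum, by 2.1 kcal/mol.

B: And the change of basis set alone?

A: There, in electronic energy in the gas phase, the change from B3LYP-D3(BJ)/def2-SVP to B3LYP-D3(BJ)/def2-TZVP//B3LYP-D3(BJ)/def2-SVP lowers the barrier, counted from the reactant at its lowest located minimum, by 1.6 kcal/mol.

B: Then the three remaining levels.

A: For the next one, in electronic energy in the gas phase, the change from B3LYP-D3(BJ)/def2-SVP to M06-2X/6-31G(d)//B3LYP-D3(BJ)/def2-SVP raises the barrier, counted from the reactant at its lowest located minimum, by 7.6 kcal/mol. After it, in electronic energy in the gas phase, the change from B3LYP-D3(BJ)/def2-SVP to PBE0-D3(BJ)/def2-TZVP//B3LYP-D3(BJ)/def2-SVP raises the barrier, counted from the reactant at its lowest located minimum, by 2.3 kcal/mol.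

B: And the last of the row?

A: To close, in electronic energy in the gas phase, the change from B3LYP-D3(BJ)/def2-SVP to ωB97X-D/def2-TZVP//B3LYP-D3(BJ)/def2-SVP raises the barrier, counted from the reactant at its lowest located minimum, by 5.5 kcal/mol.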